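What happens when trimethylsilyl azide meets an alkyne that carries an acetyl group, and how high is the barrier?

Start with the drawing and with what stands on the atoms that react: `C[Si](C)(C)[N:1]=[N+:6]=[N-:7].CC(=O)[C:9]#[CH:4]>>CC(=O)[c:9]1[n:1]([Si](C)(C)C)[n:6][n:7][cH:4]1`. The step drawn here, read from left to right, is a 1,3-dipolar cycloaddition of an azide to an alkyne.

Take the azide on the left. Its three nitrogens form a chain: N1, N6, N7. N1 is the end that bears the trimethylsilyl group, a silicon atom with three methyl groups on it. N6 is the middle atom, with a formal plus charge, and N7 is the free end, with a formal minus charge and no substituent.

Now the alkyne. Its two reacting carbons are C9 and C4, joined by a triple bond. C9 bears the acetyl group, whose carbonyl carbon stands directly on it and carries the oxygen and a methyl group. C4 is the terminal carbon and bears one hydrogen.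

Next, match the ends of the chain to the ends of the triple bond. As drawn, the silylated end goes to the acetyl-bearing carbon: N1-C9 forms. The free end goes to the hydrogen-bearing carbon: N7-C4 forms. Those are the two new bonds, and no bond breaks. C9-C4 is a triple bond in the alkyne and a ring bond in the product. N1-N6 and N6-N7 are each a double bond in the azide and a ring bond in the product. The acetyl group and the trimethylsilyl group keep their own bonds as drawn, and the hydrogen stays on C4.

What is new in the product is a five-membered triazole ring with three nitrogens side by side, the trimethylsilyl group on one ring nitrogen and the acetyl group on the ring carbon beside it.

In this class two molecules meet at the saddle point; level, geometries and harmonic frequencies: B3LYP-D3(BJ)/def2-SVP; ideal gases, 298.15 K, 1 atm each; barriers count from the separated molecules. A Gibbs free energy of activation adds to the electronic barrier the changes in zero-point energy, thermal enthalpy and, times minus the temperature, entropy. This reaction's barrier: 10.1 kcal/mol in electronic energy, 24.8 kcal/mol in free energy; the correction is +14.7 kcal/mol. Two molecules become one unit at the saddle point, so free motion turns into vibration: the entropy term alone comes to +14.2 kcal/mol. 132 reactions counted for the class: a median correction of +12.4 kcal/mol, four in five between +11.5 kcal/mol and +14.1 kcal/mol; here it lies over that range. What to try on a further reaction of the class: add 12.4 kcal/mol, allow a margin of 1.7 kcal/mol; at least four cases in five stayed inside that. This reaction's own sum, 22.5 kcal/mol, misses the computed 24.8 kcal/mol by 2.3 kcal/mol: outside the margin.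

How often such an estimate holds was counted on some computed cases of the class; for further cases it may hold less often.

B3LYP-D3(BJ)/def2-SVP puts this step's electronic barrier too low: on the same geometries ωB97M-V/def2-TZVP gives 17.1 kcal/mol.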